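In `CO[C:7]#[CH:4].C[BH:1]C>>CO[C:7](=[CH2:4])[B:1](C)C`, C7-B1 and C4-H1 have to be made and B1-H1 has to be broken. As drawn, from left to right, this step is a hydroboration of an alkyne by a free monomeric borane, boron and hydrogen adding to one side over four centres. On the left stand two molecules. One is an alkyne, `CO[C:7]#[CH:4]`: C7 carries the oxygen of a methoxy group, and C4 at the other end of the triple bond carries one hydrogen. The other is dimethylborane, `C[BH:1]C`: B1 carries two methyl groups and H1. On the right stands one molecule, `CO[C:7](=[CH2:4])[B:1](C)C`, an alkene with boron on it. C7-C4 is a double bond there. C7 carries the methoxy oxygen and B1, and C4 is a methylene end with the former H1 and its original hydrogen. H1 has passed from B1 to C4, and B1 has three carbons on it: two methyl groups and C7. The energies are electronic, in the gas phase; one set of geometries, optimised at B3LYP-D3(BJ)/def2-SVP, serves both levels; a reaction energy is the difference between the separate, relaxed molecules of the two sides. This step's reaction energy is -59.5 kcal/mol at M06-2X/def2-TZVP and -61.5 kcal/mol at ωB97M-V/def2-TZVP: a shift of -2.0 kcal/mol. Over 104 counted steps of this class, shifts run from -2.3 kcal/mol to -1.4 kcal/mol in eight cases of ten, with a median of -1.9 kcal/mol; among those counted, this step lies inside that span. On a further step of the class, take 1.9 kcal/mol off the value at M06-2X/def2-TZVP, and the result estimates that step's reaction energy at ωB97M-V/def2-TZVP, usually to within 0.5 kcal/mol (how far that span reaches from its median); such a margin covers the move from one level to the other and says nothing of the error left at the second. Applied to this step, the rule turns -59.5 kcal/mol into -61.4 kcal/mol (less 1.9 kcal/mol); at ωB97M-V/def2-TZVP the calculation gives -61.5 kcal/mol, a gap of 0.1 kcal/mol, inside the margin.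

How often such an estimate holds was counted on some computed cases of the class; for further cases it may hold less often.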